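`C[C:2](C)([CH:9]=[O:3])[C:1](O)=[CH2:6]`

Notes to self, retro-ene type fragmentation. The ring of atoms in which the bonds change runs O3, C9, C2, C1, C6, H6 and back to O3: the reacting atoms form a ring of six atoms at the saddle point. The starting molecule is `C[C:2](C)([CH:9]=[O:3])[C:1](O)=[CH2:6]`. C2 is the quaternary carbon: it holds two methyl groups, the aldehyde carbon C9 and the enol carbon C1. C1 bears a hydroxyl group and is doubly bonded to the terminal carbon C6, and H6 is one of the hydrogens on C6.

Going round the ring: O3-H6 forms. H6-C6 breaks. C2-C1 breaks, so the molecule comes apart into two fragments. C1-C6 goes from a double to a triple bond as drawn. C2-C9 rises to a double bond. C9-O3 drops to a single bond. The fragments are the enol `CC(C)=CO` and the hydroxy alkyne `C#CO`.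

One set of geometries here: the saddle point and the minima on both sides were optimised once, and the other levels are single points on those structures. Convention for the energies: the level is B3LYP-D3(BJ)/def2-SVP in the gas phase and the energies are given in electronic energy, unless something else is named; a barrier is counted from the minimum at the reactant end of the path.

How high is the barrier for pulling a vinylic hydrogen across while the carbon skeleton splits? On the geometry's own level the calculation finds a 70.9 kcal/mol barrier in electronic energy above the minimum at the reactant end of the path at B3LYP-D3(BJ)/def2-SVP in the gas phase. What does the step cost from end to end? The two minima are linked by a reaction energy in electronic energy between the minima at the two ends of the path at B3LYP-D3(BJ)/def2-SVP in the gas phase that comes to 47.4 kcal/mol.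

Now the single points, one level after the other. What do they make of the same saddle point? The next level yields a 74.1 kcal/mol barrier in electronic energy above the minimum at the reactant end of the path at M06-2X/def2-TZVP//B3LYP-D3(BJ)/def2-SVP in the gas phase. As a shift: set against B3LYP-D3(BJ)/def2-SVP, M06-2X/def2-TZVP//B3LYP-D3(BJ)/def2-SVP raises the barrier, counted from the minimum at the reactant end of the path, by 3.2 kcal/mol, both in electronic energy in the gas phase. For the two ends of the path it comes with a reaction energy in electronic energy between the minima at the two ends of the path at M06-2X/def2-TZVP//B3LYP-D3(BJ)/def2-SVP in the gas phase that comes to 44.1 kcal/mol.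

The remaining level has a 77.1 kcal/mol barrier in electronic energy above the minimum at the reactant end of the path at ωB97M-V/def2-TZVP//B3LYP-D3(BJ)/def2-SVP in the gas phase. Between the ends of the path there is a reaction energy in electronic energy between the minima at the two ends of the path at ωB97M-V/def2-TZVP//B3LYP-D3(BJ)/def2-SVP in the gas phase that comes to 48.3 kcal/mol. As a shift again: set against B3LYP-D3(BJ)/def2-SVP, ωB97M-V/def2-TZVP//B3LYP-D3(BJ)/def2-SVP raises the barrier, counted from the minimum at the reactant end of the path, by 6.2 kcal/mol, both in electronic energy in the gas phase.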